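In the reaction `C[C:8]#[N+:5][CH-:7]/[C:10](C)=[C:1](/C(F)(F)F)[CH3:4]>>C/[CH:8]=[N:5]/[CH:7]=[C:10](/C)[C:1](C(F)(F)F)=[CH2:4]`, C8 carries a methyl group and is triply bonded to the positively charged N5, and N5 is joined to C7, a carbon with one hydrogen and a formal negative charge. C7 is bonded to C10, which bears a second methyl group and is doubly bonded to C1. C1 holds the trifluoromethyl group and also the methyl group whose carbon is C4, the carbon that carries H4 on the left of the arrow. The step drawn here, read from left to right, is a [1,6] shift of hydrogen from a methyl group, cis to the dipole on the far carbon of the vinyl group, to the nitrile carbon of a C-vinyl nitrile ylide, giving a 2-azatriene. On the right of the arrow, H4-C8 forms and H4-C4 breaks. C4-C1 rises to a double bond, C10-C7 rises to a double bond, N5-C8 drops to a double bond, and C1-C10 drops to a single bond. The right-hand structure carries no formal charges, and C4 has become a methylene end.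

The drawing leaves several matters open. How high is the barrier of this step? How much does that figure move when the level of theory changes on the same geometries? What do surrounding media do to it? And what energy separates the two ends of the path?

A convention has to come before any figure: what follows is electronic energy at ωB97M-V/def2-TZVP on geometries from B3LYP-D3(BJ)/def2-SVP in the gas phase, with each barrier counted from the reactant at its lowest located minimum, wherever nothing else is named. The step carries a 13.9 kcal/mol barrier above the reactant at its lowest located minimum, in electronic energy at ωB97M-V/def2-TZVP//B3LYP-D3(BJ)/def2-SVP in the gas phase.

What do the other levels give for the same structures? With the saddle point and the minima on both sides kept as optimised at B3LYP-D3(BJ)/def2-SVP, the barrier in electronic energy above the reactant at its lowest located minimum in the gas phase comes to 11.6 kcal/mol at B3LYP-D3(BJ)/def2-SVP, 11.7 kcal/mol at B3LYP-D3(BJ)/6-31G(d), 12.9 kcal/mol at B3LYP-D3(BJ)/def2-TZVP, 10.0 kcal/mol at PBE0-D3(BJ)/def2-SVP and 13.9 kcal/mol at ωB97M-V/def2-TZVP. Each of these entries can also be set against the level that produced the geometries, and three such comparisons are available. One change touches the basis set alone, with the functional kept: going from B3LYP-D3(BJ)/def2-SVP to B3LYP-D3(BJ)/6-31G(d)//B3LYP-D3(BJ)/def2-SVP, in electronic energy in the gas phase, moves the barrier, counted from the reactant at its lowest located minimum, by 0.1 kcal/mol: the two values count as about the same. A second change of basis set also keeps the functional, and here going from B3LYP-D3(BJ)/def2-SVP to B3LYP-D3(BJ)/def2-TZVP//B3LYP-D3(BJ)/def2-SVP, in electronic energy in the gas phase, raises the barrier, counted from the reactant at its lowest located minimum, by 1.3 kcal/mol. With the functional swapped and the basis set kept, going from B3LYP-D3(BJ)/def2-SVP to PBE0-D3(BJ)/def2-SVP//B3LYP-D3(BJ)/def2-SVP, in electronic energy in the gas phase, lowers the barrier, counted from the reactant at its lowest located minimum, by 1.6 kcal/mol.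

The surroundings come last, with two solvents, each in two continuum models. For the first solvent, going from the gas phase to a conductor-like polarizable continuum model of acetonitrile at B3LYP-D3(BJ)/def2-SVP, in electronic energy, moves the barrier, counted from the reactant at its lowest located minimum, by 1.0 kcal/mol: the two values count as about the same. For the same solvent in its other model, going from the gas phase to the SMD (solvation model based on density) continuum model of acetonitrile at B3LYP-D3(BJ)/def2-SVP, in electronic energy, raises the barrier, counted from the reactant at its lowest located minimum, by 1.6 kcal/mol. For the second solvent, going from the gas phase to a conductor-like polarizable continuum model of toluene at B3LYP-D3(BJ)/def2-SVP, in electronic energy, moves the barrier, counted from the reactant at its lowest located minimum, by 0.6 kcal/mol: the two values count as about the same. In its other model, going from the gas phase to the SMD (solvation model based on density) continuum model of toluene at B3LYP-D3(BJ)/def2-SVP, in electronic energy, raises the barrier, counted from the reactant at its lowest located minimum, by 1.2 kcal/mol.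

That leaves the destination of the step, the structure on the right of the arrow. The path has a reaction energy that comes to -18.2 kcal/mol between the minima at the two ends of the path, in electronic energy at B3LYP-D3(BJ)/def2-SVP in the gas phase. The step closes with a reaction energy that comes to -24.0 kcal/mol between the minima at the two ends of the path, in electronic energy at ωB97M-V/def2-TZVP//B3LYP-D3(BJ)/def2-SVP in the gas phase.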